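`C#CC(C)(O)C[CH2:4][N+:1]#[C-:8]`

Let us start with the bonds. C4-N1 breaks and C4-C8 forms, and nothing else on the list changes. We draw the starting isocyanide as `C#CC(C)(O)C[CH2:4][N+:1]#[C-:8]`: the methylene carbon C4 is attached to N1, which carries the formal positive charge, and N1 is triply bonded to the terminal carbon C8, which carries the formal negative charge. The product is `C#CC(C)(O)C[CH2:4][C:8]#[N:1]`: now C4 is attached to C8, and N1 is the terminal atom of a cyano group. The two-atom unit keeps its triple bond as drawn, and the formal charges are gone. The remainder of the chain, with the carbinol carbon bearing the methyl group, the hydroxyl group and the ethynyl group, is drawn the same on both sides of the arrow.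

So we have one step and one saddle point between two minima. What we want to know today is a question of bookkeeping. How high is the barrier at the level where the geometries were optimised? What do the other levels give for the same set of structures? And how far does each of them stand from the geometry's own level? We leave these open until the energies are on the board.

A convention before any energy: barriers are counted from the minimum at the reactant end of the path; unless something else is named they are given in electronic energy, in the gas phase, at B3LYP-D3(BJ)/def2-SVP. All other levels are single points on those optimised structures, the saddle point and the minima on both sides alike.

We go through the levels name by name, and on the geometries optimised at B3LYP-D3(BJ)/def2-SVP, the saddle point's and those of the minima on both sides, the barrier in electronic energy above the minimum at the reactant end of the path in the gas phase comes to 41.5 kcal/mol at B3LYP-D3(BJ)/def2-SVP, 41.6 kcal/mol at B3LYP/def2-SVP, 37.6 kcal/mol at M06-2X/def2-TZVP and 36.3 kcal/mol at ωB97M-V/def2-TZVP.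

Now the reaction energies, in the same order of levels. For the geometry's own level we write down a -21.2 kcal/mol reaction energy in electronic energy between the minima at the two ends of the path at B3LYP-D3(BJ)/def2-SVP in the gas phase. With the dispersion term left off, the calculation gives a -21.7 kcal/mol reaction energy in electronic energy between the minima at the two ends of the path at B3LYP/def2-SVP//B3LYP-D3(BJ)/def2-SVP in the gas phase. The next entry on the board is a -21.3 kcal/mol reaction energy in electronic energy between the minima at the two ends of the path at M06-2X/def2-TZVP//B3LYP-D3(BJ)/def2-SVP in the gas phase. The last of the four is a -21.8 kcal/mol reaction energy in electronic energy between the minima at the two ends of the path at ωB97M-V/def2-TZVP//B3LYP-D3(BJ)/def2-SVP in the gas phase.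

That leaves the shifts of the barrier against the geometry's own level, once again in that order. To begin, going from B3LYP-D3(BJ)/def2-SVP to B3LYP/def2-SVP//B3LYP-D3(BJ)/def2-SVP, in electronic energy in the gas phase, moves the barrier, counted from the minimum at the reactant end of the path, by 0.1 kcal/mol, which counts as about the same. Next on the board, going from B3LYP-D3(BJ)/def2-SVP to M06-2X/def2-TZVP//B3LYP-D3(BJ)/def2-SVP, in electronic energy in the gas phase, lowers the barrier, counted from the minimum at the reactant end of the path, by 3.9 kcal/mol. And to finish the column, going from B3LYP-D3(BJ)/def2-SVP to ωB97M-V/def2-TZVP//B3LYP-D3(BJ)/def2-SVP, in electronic energy in the gas phase, lowers the barrier, counted from the minimum at the reactant end of the path, by 5.2 kcal/mol.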